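Which groups sit on or next to the reacting atoms of `C/[N:1]=[C:8](\C)[O:9][c:3]1ccc(C(=O)C(F)(F)F)cc1>>C[N:1]([C:8](C)=[O:9])[c:3]1ccc(C(=O)C(F)(F)F)cc1`?

The step drawn here, read from left to right, is a Chapman rearrangement.

Take the left side first. N1 carries a methyl group and a double bond to C8. C8 carries a second methyl group and a single bond to O9. O9 links C8 to C3, a carbon of a six-membered benzene ring, and C3 bears no hydrogen. Opposite C3, in the para position of the ring, stands a trifluoroacetyl group: a ketone carbonyl with a trifluoromethyl group on its carbon. None of the bonds of that group is on the list of changes.

How are the reacting atoms connected at the start? They form an open chain of four: N1, C8, O9, C3. N1 and C3 stand at its two ends and share no bond.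

Which bonds change? At the aryl end of the chain, C3-O9 breaks and C3-N1 forms, a new bond between the two ends. Inside the chain, O9-C8 rises to a double bond, and C8-N1 drops to a single bond. One bond forms and one breaks; the other two keep their atoms and change their order. No atom enters or leaves.

What is new in the product, `C[C:8](=[O:9])[N:1](C)[c:3]1ccc(C(=O)C(F)(F)F)cc1`? N1 now bears three carbons: its methyl group, C3 of the ring and C8. C8 is now a carbonyl carbon, with O9 as its oxygen, and it keeps its methyl group. O9 has no bond left to the ring.

The geometries come from B3LYP-D3(BJ)/def2-SVP; the barriers, electronic energies in the gas phase, count from the reactant at its lowest located minimum.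

-0.4 kcal/mol: by so much this step's barrier moves from B3LYP-D3(BJ)/def2-SVP, 34.4 kcal/mol, to ωB97M-V/def2-TZVP, 34.0 kcal/mol.

For that change the class's median is +0.3 kcal/mol over 102 steps computed alike; eight of ten lie between -0.8 kcal/mol and +1.2 kcal/mol; this step lies inside that span.

A small median move, +0.3 kcal/mol: on a next step of this class computed alike allow for 1.1 kcal/mol around the barrier at B3LYP-D3(BJ)/def2-SVP with the median added: so near the sum came to the barrier at ωB97M-V/def2-TZVP in eight of ten or more of these steps.

For this step the sum is 34.7 kcal/mol and the barrier at ωB97M-V/def2-TZVP 34.0 kcal/mol: 0.7 kcal/mol apart, within the allowance.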